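Student: I have two rearrangements of one molecule each, one that moves a hydrogen and one that moves a carbon; how do I read them off the drawings, and what does the calculation make of each?

Tutor: Start with both as drawn, the first reaction `C=[C:8]=[C:10](N)/[N:13]=[CH:9]/N>>C=[CH:8]/[C:10](N)=[N:13]\[C-:9]=[NH2+]` and the second reaction `[H]/N=C(\C)[CH2:4][C:12](=O)[C-:7]=[NH2+:11]>>[H]/N=C(\C)[CH2:4][C:7](=[C:12]=O)[NH2:11]`.

Take the first reaction and read its left side, `C=[C:8]=[C:10](N)/[N:13]=[CH:9]/N`, from one end to the other. It opens with a terminal methylene group that is double-bonded to C8, and C8 is double-bonded in turn to C10: three carbons in a row with two cumulated double bonds, an allene. C10 bears an amino group and is singly bonded to the nitrogen N13. N13 is double-bonded to C9, and C9 carries a second amino group and the hydrogen H9. No atom has a formal charge. Now the changes. C9-H9 breaks and C8-H9 forms: the hydrogen leaves the carbon between two nitrogens and lands on the middle carbon of the allene. C10-C8 and N13-C9 drop to single bonds, and C10-N13 rises to a double bond. The right side, `C=[CH:8]/[C:10](N)=[N:13]\[C-:9]=[NH2+]`, keeps the terminal double bond, now part of a vinyl group with the former H9 on C8. What is new at the end is a pair of formal charges: C9, with no hydrogen left, is drawn with a negative charge, and the amino nitrogen next to it is drawn double-bonded to C9 with a positive charge.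

All barriers here stand at ωB97M-V/def2-TZVP on geometries from B3LYP-D3(BJ)/def2-SVP in the gas phase; each barrier is counted from the minimum at the reactant end of the path. Temperature 298.15 K; zero-point and thermal terms from a frequency calculation at B3LYP-D3(BJ)/def2-SVP. The first reaction's barrier in kcal/mol: electronic energy 28.9; with zero-point energy 26.4; enthalpy 25.8; free energy (harmonic, 1 atm) 27.2; free energy (low modes after Grimme, 1 M) 27.1.

Now the second reaction, whose left side is `[H]/N=C(\C)[CH2:4][C:12](=O)[C-:7]=[NH2+:11]`. At one end stands an imine: a nitrogen with one hydrogen, double-bonded to a carbon that bears a methyl group and the methylene carbon C4. C4 is bonded to C12, the carbon of a keto group. C12 is bonded to C7, which is drawn with a negative charge and a double bond to N11, a nitrogen with two hydrogens and a positive charge. C4-C12 breaks and C4-C7 forms: the methylene carbon, with the whole imine arm on it, steps from the carbonyl carbon to its neighbour. C7-N11 drops to a single bond, and C7-C12 rises to a double bond. On the right side, `[H]/N=C(\C)[CH2:4][C:7](=[C:12]=O)[NH2:11]`, both formal charges are gone. N11 is a plain amino group on C7, and C7, C12 and the oxygen stand in a row with two cumulated double bonds, a ketene. The imine, its methyl group and every bond to hydrogen are the same on both sides of the arrow. At the saddle point C4, C7 and C12 make up a ring of three, and the bond from C7 to N11 lies outside it.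

From electronic energy to free energy, the second reaction's barrier in kcal/mol reads 24.0 (electronic energy), 22.8 (zero-point energy added), 22.6 (enthalpy), 23.4 (free energy, harmonic, 1 atm), 23.1 (free energy, low modes after Grimme, 1 M).

Each arrow has one molecule on its left. A move of the standard state from 1 atm to 1 M changes neither free-energy barrier: one species goes in and one saddle point comes out in each reaction. The low modes' treatment after Grimme moves the first reaction's barrier by -0.1 and the second's by -0.3 kcal/mol in the last step, apart from the standard state.

Read side by side, in the first reaction a hydrogen is among the atoms whose bonds form or break, in the second reaction none is; both start from one molecule and end as one. The drawings show other likenesses and other contrasts. Both involve a carbon with a negative formal charge next to a positively charged nitrogen with two hydrogens; the first reaction makes that pair, and the second reaction starts from it and ends without charges. Both involve cumulated double bonds; the first reaction uses up an allene, and the second reaction builds a ketene. In both, one bond forms, one breaks, and neighbouring bonds trade single and double character. The contrasts are plain too. The first molecule holds carbon, nitrogen and hydrogen alone, while the second has an oxygen. The hydrogen travels past two atoms of the chain to reach its new carbon, whereas the methylene carbon steps to the atom next door. Now count the bonds to hydrogen off the left sides: seven in the allene of the first reaction, eight in the keto imine of the second. Among the eight, none changes. Among the seven, C9-H9 breaks.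

For the hydrogen shift and the carbon shift in turn, the calculation finds that zero-point energy shifts the first reaction's barrier by -2.5 and the second reaction's by -1.2 kcal/mol; 1.3 kcal/mol lies between the two steps, and the lower one is the first reaction's. In the computed spectra, above 2,500 cm-1 the first reaction has seven modes in the reactant and six at the saddle point, the second eight and eight; in both the first count equals the number of bonds to hydrogen atoms. The calculation then sorts the contributions: of the two zero-point steps the modes above 2,500 cm-1 give -4.3 in the first reaction and +0.6 kcal/mol in the second, 4.9 kcal/mol apart, the lower in the first reaction; all other modes together give +1.8 in the first and -1.8 kcal/mol in the second. One drawing has a hydrogen on the move and the other keeps every hydrogen where it was: the zero-point step is the lower where a hydrogen is among the atoms whose bonds form or break, as in 79 of 100 pairs of this kind. In the first reaction the bond to hydrogen that is being broken has lost its stiff stretch at the saddle point: that motion has become the way over the barrier; half a quantum of a stretch near 3,000 cm-1, some 4 kcal/mol, is no longer there to be paid.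

H9 travels from the carbon C9 to the carbon C8, and among the 830 reactions from one molecule, where a hydrogen goes from carbon to carbon, the zero-point step has a median of -3.7 and its first and last tenth at -5.2 and -2.7 kcal/mol: the first reaction's, -2.5 kcal/mol, lies above the last. For the shift of C4, where C4, C7 and C12 close the ring of three, the second reaction's zero-point step, -1.2 kcal/mol, lies between the first and the last tenth of the 665 reactions from one molecule with no hydrogen among the atoms whose bonds form or break, whose changing bonds close a ring of three: median -1.8, first and last tenth -2.6 and -1.0 kcal/mol. Hydrogen shift against carbon shift: counted as the first reaction's barrier less the second's, the gap is +4.9 kcal/mol in electronic energy and +4.0 kcal/mol in free energy (low modes after Grimme, 1 M): it has moved by no more than 1.0 kcal/mol.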